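The ring of atoms in which the bonds change belongs to the reaction `[N-:6]=[N+:4]=[O:3].COC[C:1](C(=O)OC)=[CH2:8]>>COC[C@@:1]1(C(=O)OC)[O:3][N:4]=[N:6][CH2:8]1`: at the saddle point the reacting atoms form a ring of five atoms, O3, N4, N6, C8 and C1. Three of these atoms come from `[N-:6]=[N+:4]=[O:3]`, a chain with O3 at one end, N6 at the other and N4 in the centre. As drawn, N4 is double-bonded to both neighbours, N4 bears a formal positive charge and N6 bears a formal negative charge. The remaining two atoms come from `[CH2:8]=[C:1](COC)C(=O)OC`, whose C1 and C8 are joined by a double bond. C8 is a methylene end with two hydrogens and no other substituent. C1 carries a methoxymethyl group and a methyl ester group, and neither group has a bond on the list of those that change.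

Which ends meet can be read from the product, `COC[C@:1]1(C(=O)OC)[CH2:8][N:6]=[N:4][O:3]1`. O3 is bonded to C1 and N6 to C8, so the oxygen end of the chain is tied to the substituted carbon and the terminal nitrogen to the methylene end. Two bonds form, O3-C1 and N6-C8, and they close the ring. O3-N4 drops to a single bond, and C1-C8 drops to a single bond. The product's ring runs from O3 through N4, N6, C8 and C1 back to O3, five atoms as drawn. N4 and N6 are joined by a double bond in the drawing of the product, and neither atom bears a formal charge there. C1 now holds four different groups: O3, C8, the methoxymethyl group and the ester group.

No structure was relaxed in a solvent: each number there rests on single points at the gas-phase geometries and is set against the gas phase; energies are electronic, at B3LYP-D3(BJ)/def2-SVP, the barrier counted from the complex of the two partners; 0.5 kcal/mol or less counts as about the same. For this ring closure the calculation finds a barrier of 27.2 kcal/mol in the gas phase. In the conductor-like model acetonitrile lowers the barrier by 0.3 kcal/mol and toluene lowers it by 0.1 kcal/mol: both count as about the same as in the gas phase. In SMD acetonitrile lowers the barrier by 1.4 kcal/mol and toluene lowers it by 0.8 kcal/mol. For acetonitrile SMD leaves the barrier 1.1 kcal/mol below the conductor-like model's, the larger of the two gaps between the models. Charges are IAO charges. The labelled atoms are, as drawn, O3, N4 and N6 of the three-atom chain and C1 and C8 of the ester partner; at them O3-C1 and N6-C8 form, O3-N4 and C1-C8 drop to single bonds, and N6-N4 is drawn double on both sides of the arrow. The labelled atoms bear 0.25 e less charge, whatever its sign, at the transition state than at the reactant end of the path. Of every 100 steps computed alike whose labelled atoms bear over 0.10 e less charge, signs aside, at the transition state, acetonitrile in the conductor-like model lowers the barrier in 31, leaves it about the same in 36 and raises it in 33: this step is one of the 36 with about the same barrier; in SMD acetonitrile lowers this step's barrier.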